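I start with what is drawn. The reactant is `C[C@H:9]1N[C@H:1]1C#N`. It is a ring of three atoms: C9, C1 and a nitrogen that carries its own hydrogen. C9 bears a methyl group and H9. C1 bears a cyano group and H1. The products are `CC1=C(C#N)N1` and `[H][H]`.

I list the changes. C9-H9 breaks. C1-H1 breaks. H9-H1 forms. C9-C1 rises to a double bond. The reacting atoms C9, H9, H1 and C1 close a ring of four atoms at the transition state. The nitrogen, the methyl group and the cyano group keep their bonds.

Now the expectations, made from the structures alone. The forecaster reasoned that H9 and H1 could approach each other while their bonds to carbon lengthen. The forecaster saw no place for an ionic intermediate, so it expected a single transition state and a path in one stage. The forecaster argued that two strong bonds to hydrogen would have to be largely given up before the new bonds could pay anything back. It reasoned that the four-atom arrangement should suit orbital overlap poorly, so the barrier was expected to be very costly. The forecaster thought the unsaturated ring product would be destabilized, so the transition state should lie late. On the sequence, the forecaster expected C9-H9 to be stretched while H9-H1 would still be beyond a bonded distance, since the hydrogens would have to be freed to find each other.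

I need conventions before I walk the path. For the energies: unless something else is named, an energy here is an electronic energy at B3LYP-D3(BJ)/def2-SVP in the gas phase, and a barrier is counted from the minimum at the reactant end of the path. For the bonds: bond orders are Wiberg bond orders in the IAO basis.

I go to the region of the top and look at the two hydrogens and their carbons. There the calculation gives this state of the molecule: 52% into the stretch of the path in which the bonds change, the electronic energy at B3LYP-D3(BJ)/def2-SVP in the gas phase stands at 114.3 kcal/mol above the minimum at the reactant end of the path; H9-H1 is 0.92 Å long (bond order 0.55), C9-H9 is 1.84 Å long (0.23), C1-H1 is 1.58 Å long (0.32).

Where does the transition state lie? The calculation says that the transition state comes at 55% of the stretch of the path in which the bonds change. On its position: the blind forecast that the transition state would be late holds: judged by how far the bond changes have come, the transition state is late.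

How high is it? The calculation gives a barrier of 114.4 kcal/mol in electronic energy above the minimum at the reactant end of the path at B3LYP-D3(BJ)/def2-SVP in the gas phase. On the same geometry the second method gives a barrier of 120.6 kcal/mol in electronic energy above the minimum at the reactant end of the path at ωB97M-V/def2-TZVP//B3LYP-D3(BJ)/def2-SVP in the gas phase. On the height: the blind forecast of 105.0 kcal/mol for the barrier in electronic energy above the minimum at the reactant end of the path at B3LYP-D3(BJ)/def2-SVP in the gas phase came out 9.4 kcal/mol too low.

Next I ask how the three bonds to hydrogen are spaced along the path. By the calculation, C9-H9 reaches half of its change at 36% of the stretch of the path in which the bonds change. Then C1-H1 reaches half of its change at 41% of that stretch, and H9-H1 reaches half of its change at 48% of that stretch. On the sequence: the blind forecast that C9-H9 would change before H9-H1 along the path has the numbers leaning in its favour: they put C9-H9 ahead, though not by enough on every measure for a firm call.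

Is there any stop on the way? On the shape of the path: the forecast that the path would run in one stage holds: the path runs in one stage.

What remains is the product end. I look at whether the hydrogen molecule still has any hold on the ring carbons. In the calculation, 97% into the stretch of the path in which the bonds change, the electronic energy at B3LYP-D3(BJ)/def2-SVP in the gas phase stands at 103.2 kcal/mol above the minimum at the reactant end of the path; H9-H1 is 0.78 Å long (bond order 0.90), C9-H9 is 2.38 Å long (0.01), C1-H1 is 2.01 Å long (0.06).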